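`C1C[N+:6]([O-:7])=[CH:5]C1.FC[C:9]#[CH:2]>>FC[C:9]1=[CH:2][O:7][N:6]2CCC[C@H:5]21`

`C1C[N+:6]([O-:7])=[CH:5]C1.c1coc(C[C:9]#[CH:2])n1>>c1coc(C[C:9]2=[CH:2][O:7][N:6]3CCC[C@@H:5]32)n1`

The two reactions shown share their class: either one, taken from left to right as drawn, is a 1,3-dipolar cycloaddition of a nitrone to an alkyne.

The single change between the two reactions lies in one group: the fluoro member has a fluorine atom where the oxazol-2-yl member has an oxazol-2-yl ring, bonded through the ring carbon that stands between its oxygen and its nitrogen. On the left-hand side of each reaction stand two molecules. One is a nitrone, a ring of five atoms with a C5-N6 double bond, a positive formal charge on N6 and a negative one on O7. The other is a terminal alkyne, with a C9-C2 triple bond and a hydrogen on C2. On the right-hand side stands one molecule with two rings of five atoms that share the C5-N6 bond. The new ring consists of C5, N6, O7, C2 and C9. Two bonds form, C5-C9 and O7-C2. C5-N6 drops to a single bond, C9-C2 is a double bond on the right, and the formal charges on N6 and O7 are gone. The changed group sits on a methylene carbon bonded to C9. On both sides that methylene carbon lies between the group and C9, so the group stands on none of the atoms whose bonds change and next to none of them.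

Reactants and products keep the structures optimised at B3LYP-D3(BJ)/def2-SVP, where their harmonic frequencies are computed as well; both reaction energies are defined alike: the difference between the separate, relaxed molecules of the two sides, with the left-hand side subtracted; a difference of 1.0 kcal/mol or less is too close to call; above that, the lower reaction energy is the more negative or less positive one; the reaction energies compared come from the single level B3LYP-D3(BJ)/def2-SVP, for the gas phase; each free energy is that of ideal gases at 1 atm and 298.15 K; where two molecules become one, the free motion of two is traded for vibration in one, and the entropy so lost puts the reaction energy in free energy above the electronic one.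

The fluoro member has a reaction energy of -53.7 kcal/mol in electronic energy, the oxazol-2-yl member one of -51.6 kcal/mol: the fluoro member is lower in reaction energy by 2.1 kcal/mol.

The reaction energies in free energy are -36.3 kcal/mol (the fluoro member) and -34.2 kcal/mol (the oxazol-2-yl member); the fluoro member's reaction energy is the lower of the two, by 2.1 kcal/mol.

Subtracting the fluoro member's reaction energy from the oxazol-2-yl member's gives the energy of a formal exchange: the oxazol-2-yl member's reaction forwards, the fluoro member's backwards.

The shifts from electronic energy to free energy are +17.4 kcal/mol (the fluoro member) and +17.4 kcal/mol (the oxazol-2-yl member): the difference stays at +2.1 kcal/mol, the same to the tenth.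

In this class, where 299 pairs of 305 reactions are counted, one reaction energy shifts by 16.8 kcal/mol and a pair's difference by 0.5 kcal/mol (median sizes); in eight pairs out of ten the difference changes by 1.1 kcal/mol at most; a lower member can be named in electronic energy in 191 pairs: in free energy the same member is lower in 175, the other in none, and the call is too close in 16; this pair is part of that count.

Given a further pair from this class, the difference in electronic energy serves as the estimate in free energy, to within 1.1 kcal/mol eight times out of ten; the ranking is kept in 175 of 191 ranked pairs; single reaction energies are shifted at least twice as much, 16.8 kcal/mol against 0.5 kcal/mol in the median; whether the harmonic treatment is right in itself, these counts do not say.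

The rule holds exactly here: the difference is the same to the tenth at both settings; in electronic energy as in free energy, the lower reaction energy belongs to the fluoro member.

How often such an estimate holds was counted on some computed cases of the class; for further cases it may hold less often.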